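`C[C@@]1(O)C[N:9]2C[C@@H:7]12`

N9-H7 is the bond to make and C7-H7 the bond to break in `C[C@@]1(O)C[N:9]2C[C@@H:7]12>>C[C@@]1(O)C[NH+:9]2C[C-:7]12`. In this step a hydrogen-nitrogen bond forms and a carbon-hydrogen bond breaks; the steps of its class, steps that start from one molecule, taken from two public data sets and computed anew, all share this pattern of bonds between the same elements. Membership goes by the changing bonds and by which of them share an atom, not by what else the molecule bears; the largest member has 9 non-hydrogen atoms.

What is the reactant? It is a neutral bicyclic amine with seven non-hydrogen atoms. N9 and C7 are directly bonded, and both belong to two rings. The three-membered ring holds N9, C7 and one methylene carbon. The four-membered ring holds N9, C7, another methylene carbon and a quaternary carbon.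

What sits at the reacting atoms? N9 carries no hydrogen: its three bonds go to C7 and to the two methylene carbons. C7 carries H7 as its only hydrogen, and its remaining bonds go to N9, to the methylene carbon of the three-membered ring and to the quaternary carbon. That quaternary carbon bears a methyl group and a hydroxyl group.

Where does H7 end up? The two reacting atoms are neighbours, and H7 passes from one to the other within the same molecule: C7-H7 breaks and N9-H7 forms.

What is new in the product? N9 now bears the former H7 as a fourth bond and a formal positive charge. C7 now bears no hydrogen and a formal negative charge.

In this class one molecule passes through the saddle point; its barriers here are measured from the minimum at the reactant end of the path, at B3LYP-D3(BJ)/def2-SVP, gas phase, on that level's own geometries and harmonic frequencies. Vibrations keep half a quantum each even at absolute zero: the zero-point energy; its change on the way to the saddle point goes into the barrier. This step's barrier is 57.7 kcal/mol in electronic energy and 54.6 kcal/mol with zero-point energy: a correction of -3.1 kcal/mol. In the 197 steps counted for this class the median correction is -3.7 kcal/mol, four in five from -4.3 kcal/mol to -3.2 kcal/mol; this step's correction lies over that range. With 3.7 kcal/mol taken off, the electronic barrier met the barrier with zero-point energy within 0.6 kcal/mol in at least four of five counted steps; the same serves for a further step of the class. Applied here the rule yields 54.0 kcal/mol, the calculation 54.6 kcal/mol; that leaves 0.6 kcal/mol, which is inside the margin; the margin is the greater distance from the median to an end of the range, so a step past the end nearer the median may still fall inside it.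

How often such an estimate holds was counted on some computed cases of the class; for further cases it may hold less often.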